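`C/[CH:3]=[CH:7]/C.N#Cc1ccc([C:6](=[O:2])[O:4][OH:1])cc1>>C[C@@H:3]1[C@@H:7](C)[O:1]1.N#Cc1ccc([C:6]([OH:2])=[O:4])cc1`

`C/[CH:3]=[CH:7]/Br.N#Cc1ccc([C:6](=[O:2])[O:4][OH:1])cc1>>C[C@H:3]1[C@H:7](Br)[O:1]1.N#Cc1ccc([C:6]([OH:2])=[O:4])cc1`

The two reactions shown share their class: either one, taken from left to right as drawn, is an epoxidation of an alkene by a peracid (the Prilezhaev reaction).

The single change between the two structures is the group on C7: a methyl group in the methyl member, a bromine atom in the bromo member. Two molecules stand on the left-hand side of each reaction. One is an alkene with a double bond between C3 and C7, and C3 carries a methyl group. The other is the same peracid in both members: a benzene ring bearing a cyano group and, opposite it, the carbonyl carbon C6, which is double-bonded to O2 and single-bonded to O4; O4 is bonded to O1, and O1 to H1. Two molecules stand on the right-hand side as well: an epoxide, whose three-membered ring consists of C3, C7 and O1, and a carboxylic acid, in which C6 is double-bonded to O4 and single-bonded to O2, and O2 bears the former H1. In both members three bonds are new, C3-O1, C7-O1 and H1-O2, and two are gone, O1-H1 and O1-O4. C3-C7 drops to a single bond, C6-O2 drops to a single bond, and O4-C6 rises to a double bond. The changed group stands directly on C7, an atom whose bonds change: on an alkene carbon on the left-hand side, on a ring carbon on the right-hand side.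

One definition serves both members: right-hand side less left-hand side, taken between the separate, relaxed molecules of the two sides; the level B3LYP-D3(BJ)/def2-SVP and electronic energy are common to the four reaction energies; in the solvent model no structure is relaxed again: reactants and products stand as optimised in the gas phase; a difference of 1.0 kcal/mol or less is too close to call; above that, the lower reaction energy is the more negative or less positive one.

In the gas phase the reaction energy of the methyl member is -51.7 kcal/mol and that of the bromo member -51.0 kcal/mol: too close to call, the difference being 0.7 kcal/mol.

For the reaction energy in a conductor-like polarizable continuum model of acetonitrile the calculation returns -54.9 kcal/mol for the methyl member and -53.8 kcal/mol for the bromo member; the two differ by 1.1 kcal/mol, with the methyl member the lower.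

On paper, the bromo member's reaction forwards and the methyl member's backwards add up to an exchange, whose energy is the bromo member's reaction energy less the methyl member's.

Between the gas phase and the conductor-like model of acetonitrile the shifts in reaction energy are -3.2 kcal/mol for the methyl member, -2.8 kcal/mol for the bromo member: the difference goes from +0.7 kcal/mol to +1.1 kcal/mol, a change of 0.4 kcal/mol.

For this class the count runs over 570 pairs, which draw on 412 reactions: 0.3 kcal/mol is the median size of a difference's change, 2.7 kcal/mol that of a reaction energy's shift; in eight pairs out of ten the change is 0.8 kcal/mol or less; 314 pairs can be ranked in the gas phase, and in the conductor-like model of acetonitrile the ranking is unchanged in 288, reversed in none and lost, as too close, in 26; this pair is one of the pairs counted for the class.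

If a further pair from the class is to be judged, the difference in the gas phase serves as the estimate in the conductor-like model of acetonitrile, to within 0.8 kcal/mol eight times out of ten; in 288 of the 314 ranked pairs the lower member stays the same; a difference changes by 0.3 kcal/mol in the median, a reaction energy on its own shifts by 2.7 kcal/mol: at least twice as much; whether the continuum model is right in itself, these counts do not say.

The rule, applied to this pair, misses by 0.4 kcal/mol, within the 0.8 kcal/mol allowed; and a ranking is possible in the conductor-like model of acetonitrile (the methyl member lower) but not in the gas phase.

How often such an estimate holds was counted on some computed cases of the class; for further cases it may hold less often.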